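A: The first thought comes from the drawing alone: `c1ccc(/[CH:4]=[CH:7]/[CH:9]=[CH:6]/COC[CH:8]=[CH2:3])nc1>>c1ccc([C@@H:4]2[CH2:3][C@@H:8]3COC[C@@H:6]3[CH:9]=[CH:7]2)nc1`. As drawn, from left to right, this step is an intramolecular Diels-Alder reaction. The forecaster reasoned that the chain C4, C7, C9, C6 would act as the diene and the vinyl end C8, C3 as the dienophile.

B: What links the two parts?

A: C6 carries a methylene, then comes the ether oxygen, then a further methylene that sits on C8. Two bonds form, C6-C8 and C4-C3. C6-C8 closes the five-membered ring with the oxygen in it, and C4-C3 closes the six-membered carbon ring that bears the pyridine ring at C4.

B: And the double bonds of the reactant?

A: In the drawn product C9-C7 rises to a double bond, while C6-C9, C7-C4 and C8-C3 each drop to a single bond.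

B: Which of the two new bonds would the forecaster call the shorter at the saddle point?

A: The forecaster expected C6-C8 to be the shorter one, since the short ether linker should hold those atoms close. It expected C4-C3 to stay longer, since that bond would lie remote from the tether and the pyridine ring could delocalize any developing charge or radical character at C4.

B: And the height of the barrier?

A: The forecaster reasoned from the two partners. The forecaster judged the diene electronically modest and moderately activated by the pyridyl group. The forecaster judged the terminal alkene unactivated and expected the tether to add to the barrier.

B: What look of the transition state would go with that?

A: The forecaster expected both bonds to be partly formed and the carbon skeleton to be roughly midway in hybridization, so it judged the transition state to be central.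

B: Then over to the calculation. How high is the climb?

A: Unless something else is named, an energy here is an electronic energy at PBE0-D3(BJ)/def2-TZVP on geometries from B3LYP-D3(BJ)/def2-SVP in the gas phase, and a barrier is counted from the reactant at its lowest located minimum. For the step as a whole the calculation gives a -37.5 kcal/mol reaction energy in electronic energy between the separate, relaxed molecules of the two sides at PBE0-D3(BJ)/def2-TZVP//B3LYP-D3(BJ)/def2-SVP in the gas phase. The climb on the way there comes out as a 20.2 kcal/mol barrier in electronic energy above the reactant at its lowest located minimum at PBE0-D3(BJ)/def2-TZVP//B3LYP-D3(BJ)/def2-SVP in the gas phase. The blind forecast of 23.0 kcal/mol for the barrier in electronic energy above the reactant at its lowest located minimum at PBE0-D3(BJ)/def2-TZVP//B3LYP-D3(BJ)/def2-SVP in the gas phase was 2.8 kcal/mol too high.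

B: Now the geometry of the saddle point. Start with the bond inside the tethered ring.

A: The optimised structure has C6-C8 measuring 2.21 Å at the transition state. The forecast of 2.15 Å for C6-C8 was 0.06 Å too short, which counts as a hit.

B: And the bond at the carbon with the pyridine ring?

A: Here the structure has C4-C3 measuring 2.25 Å. The forecast of 2.35 Å for C4-C3 was 0.10 Å too long, which counts as a hit. Set side by side, C4-C3 at the transition state, 2.25 Å, is longer than C6-C8, 2.21 Å.

B: What do the same two bonds measure in the finished rings?

A: The path ends with C6-C8 measuring 1.55 Å at the product end of the path and C4-C3 measuring 1.54 Å.

B: Lengths are one measure. What about the bond orders?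

A: Bond orders are Wiberg bond orders in the IAO basis and charges are IAO charges, at B3LYP-D3(BJ)/def2-SVP. At the saddle point the new bonds stand at C6-C8 with a bond order of 0.36 at the transition state and C4-C3 with a bond order of 0.36. Along the path C6-C8 and C4-C3 change together, and along the path the bonds change in one stage.

B: And the bonds of the old diene?

A: The computed structure has C9-C7 with a bond order of 1.43 at the transition state, C6-C9 with a bond order of 1.44 and C7-C4 with a bond order of 1.41. In the dienophile part it has C8-C3 with a bond order of 1.51.

B: Put the new bonds on a scale from reactant to product, then. How far have they come?

A: C6-C8 has made 36% of its change in bond order, and C4-C3 has made 36% of its change in bond order. C6-C8 and C4-C3 are about equally far along at the transition state.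

B: And the position of the saddle point on the path?

A: The two forming bonds have made 36% of their change in bond order on average at the transition state. The blind forecast that the transition state would be central does not hold: the transition state is early.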